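`C=[C:5](O)[N:7](N)/[C:4](O)=[N:6]/C`

Bonds to make and break: are they C5-N6 and N7-C5? Read the step as drawn: `C=[C:5](O)[N:7](N)/[C:4](O)=[N:6]/C>>C=[C:5](O)[N:6](C)/[C:4](O)=[N:7]/N`. The steps classed with this one are steps that start from one molecule, taken from two public data sets and computed anew; they share one pattern of bonds with it: a carbon-nitrogen bond forms, a carbon-nitrogen bond breaks, a carbon-nitrogen single bond becomes a double bond and a carbon-nitrogen double bond becomes a single bond. The sorting looks at the changing bonds and at which of them share an atom, at nothing beyond in the molecule; the members hold up to 9 non-hydrogen atoms.

Yes: C5-N6 forms and N7-C5 breaks, so C5 passes from N7 to N6. What is the reactant? It is an open chain, and N7 is its branch point. N7 carries three single bonds: one to C5, one to C4 and one to an amino group. C5 bears a hydroxyl group and a double bond to a terminal methylene carbon. And what does C4 bear? It has a hydroxyl group of its own, a single bond to N7 and a double bond to N6, and N6 carries a methyl group. Two further bonds change in the same step: N7-C4 rises to a double bond, and C4-N6 drops to a single bond. How many atoms take part? Four: C5, N7, C4 and N6, and at the saddle point they form a ring of four atoms. In the product, N6 carries C5, C4 and the methyl group, and N7 carries the amino group beside its double bond to C4.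

Geometries from B3LYP-D3(BJ)/def2-SVP; on them electronic energies in the gas phase, barriers from the minimum at the reactant end of the path. At B3LYP/def2-SVP this step's barrier is 65.3 kcal/mol, at B3LYP-D3(BJ)/def2-SVP 65.4 kcal/mol: a move by +0.1 kcal/mol. For that change the class's median is 0.0 kcal/mol over 83 steps computed alike; eight of ten lie between -0.8 kcal/mol and +0.7 kcal/mol; this step lies inside that span. The class's median move is small, 0.0 kcal/mol, so it is the allowance that counts; take the barrier at B3LYP/def2-SVP of a next step computed alike and add the median of its class; the barrier at B3LYP-D3(BJ)/def2-SVP should lie within 0.8 kcal/mol of that: eight of ten or more of the counted steps lay inside. Left as it stands, this step's 65.3 kcal/mol at B3LYP/def2-SVP lies 0.1 kcal/mol from its barrier at B3LYP-D3(BJ)/def2-SVP; once the median is added the distance is 0.1 kcal/mol (the sum: 65.3 kcal/mol): within the allowance. This step is itself among the 83 steps counted.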